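Student: What does swapping the propyl group for a pentafluorophenyl group do to this cycloaddition?

Tutor: How far does the barrier move when that one group is changed? Start from the drawing of the pentafluorophenyl member: `C[C:8](C)=[N+:7]=[N-:6].Fc1c(F)c(F)c(C[C:9]#[CH:3])c(F)c1F>>C[C:8]1(C)[N:7]=[N:6][C:9](Cc2c(F)c(F)c(F)c(F)c2F)=[CH:3]1`. The propyl member is drawn in the same way: `C[C:8](C)=[N+:7]=[N-:6].CCCC[C:9]#[CH:3]>>CCCC[C:9]1=[CH:3][C:8](C)(C)[N:7]=[N:6]1`. In each reaction C8-C3 forms and N6-C9 forms, and a ring of five atoms closes. The two reactions differ at one place. The alkyne carbon C9 carries a methylene carbon, and that methylene carbon carries either the pentafluorophenyl group or the propyl group. The group itself forms no bond and breaks none; it sits one atom beyond the neighbour of C9. What does a change at that distance do to the barrier? And does it reach the new bonds, the one at C9 or the one at C3?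

For the energies, the level is ωB97M-V/def2-TZVP//B3LYP-D3(BJ)/def2-SVP in the gas phase, the energies are given in electronic energy and a barrier is counted from the separated molecules, unless something else is named. In the calculation, from the pentafluorophenyl member to the propyl member the barrier in electronic energy above the separated molecules at ωB97M-V/def2-TZVP//B3LYP-D3(BJ)/def2-SVP in the gas phase goes up by 2.2 kcal/mol, from 10.5 kcal/mol to 12.7 kcal/mol.

Now we can turn to the transition states, with one word on terms: by bond order is meant the Wiberg bond order in the IAO basis, by charge the IAO charge, at B3LYP-D3(BJ)/def2-SVP. The reacting atoms form a ring of five atoms in each member, and the transition state is early in both members. The varied group stands on the side of C9. The bond to ask about next is N6-C9, and then C8-C3 at the other end of the ring. How long is each in the two members, and what charges sit on C8, N6 and C9? The two members are about the same in the C8-C3 distance, the N6-C9 distance, the charge on C8, the charge on N6 and the charge on C9, all at the transition state.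

That leaves C3, the alkyne carbon that bears hydrogen. The optimised structures show C3 with a charge of -0.25 e at the transition state of the pentafluorophenyl member and C3 with a charge of -0.27 e at the transition state of the propyl member.

Where does each step end? The reaction energy in electronic energy between the separate, relaxed molecules of the two sides at ωB97M-V/def2-TZVP//B3LYP-D3(BJ)/def2-SVP in the gas phase for the propyl member, -60.3 kcal/mol, is higher than that for the pentafluorophenyl member, -62.1 kcal/mol.

The geometries come with barriers of their own, and the barrier in electronic energy above the separated molecules at B3LYP-D3(BJ)/def2-SVP in the gas phase for the pentafluorophenyl member, 7.6 kcal/mol, is lower than that for the propyl member, 9.9 kcal/mol.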